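Which bonds have to be made and which have to be broken in this reaction, `C[BH-:9](C)[N+:1](c1ccc(Cl)cc1)=[CH2:6]>>C[B:9](C)[N:1](c1ccc(Cl)cc1)[CH3:6]`?

One bond has to be made, H9-C6, and one has to be broken, B9-H9. The step drawn here, read from left to right, is a hydride shift from boron to carbon in the Lewis adduct of a borane and an imine. The step starts from the Lewis adduct of the borane and the imine, and the B-N bond stays; the saddle point and the path are computed here for that adduct alone, in the gas phase.

Take the atoms one at a time, starting with the reactant. B9 has four neighbours: two methyl carbons, H9 and N1. It bears the formal negative charge. N1 bears the formal positive charge, and its three neighbours are B9, C6 and a benzene ring with a chlorine para to N1. C6 is a methylene end with two hydrogens of its own, joined to N1 by a double bond.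

Now the product. C6-N1 drops to a single bond, and H9 has passed to C6, which is a methyl carbon with three hydrogens. B9 has three neighbours left, the two methyl carbons and N1. Both formal charges are gone from the drawing, and B9 and N1 are each neutral as drawn.

Barriers are heights above the reactant at its lowest located minimum; one level serves throughout, B3LYP-D3(BJ)/def2-SVP, and the energies are electronic; nothing was optimised in a solvent model: the gas-phase geometries are kept, and the energy in such a model is computed on them as they are. The barrier of this step is 24.9 kcal/mol in the gas phase, 25.9 kcal/mol in a conductor-like polarizable continuum model of toluene, a shift of +1.0 kcal/mol with the change of medium. Across the 108 steps counted in this class, eight of ten shifts lie from +1.0 kcal/mol to +1.8 kcal/mol, around a median of +1.4 kcal/mol; this step, itself counted, lies at the lower edge of that span. For a further step that belongs to this class, to get the barrier in the conductor-like model of toluene, add 1.4 kcal/mol to the one in the gas phase; the margin on that is 0.4 kcal/mol, the farthest that the span runs from its median; no error of a continuum model is in that margin, only the spread of the shift. On the present step 24.9 kcal/mol plus 1.4 kcal/mol comes out at 26.3 kcal/mol, beside 25.9 kcal/mol computed in the conductor-like model of toluene, a distance of 0.4 kcal/mol, inside the margin; had nothing been added, 1.0 kcal/mol would lie between the two.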